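Which groups sit on the reacting atoms of `O=[N+]([O-])c1ccc([N:6]=[N+:8]=[N-:4])cc1.CC(=O)[C:3](C)=[CH2:7]>>CC(=O)[C@@:3]1(C)[N:6](c2ccc([N+](=O)[O-])cc2)[N:8]=[N:4][CH2:7]1`? N6 carries a para-nitrophenyl ring, while N4 at the far end of the azide carries no group at all. C3 bears a methyl group and an acetyl group, and C7 is a bare methylene end. The step drawn here, read from left to right, is a 1,3-dipolar cycloaddition of an azide to an alkene. What must change? Two bonds form, N6-C3 and N4-C7, and a ring of five atoms closes through C3, N6, N8, N4 and C7. C3-C7 drops to a single bond, and N6-N8 drops to a single bond.

What would one expect from these structures with no calculation at hand? The forecaster reasoned that the azide would have to bend at its central nitrogen. It reasoned that the conjugation between the carbonyl group and the double bond would be lost during the step. The forecaster thought that the methyl and acetyl groups on C3 would add to the cost. The forecaster pictured a carbon-carbon pi bond and a nitrogen-nitrogen pi bond turning into two sigma bonds. It expected the energy released to be tempered by the lost conjugation and by the fully substituted carbon C3.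

Any number needs a stated convention, so that comes next: energies are given in electronic energy at ωB97M-V/def2-TZVP//B3LYP-D3(BJ)/def2-SVP in the gas phase and a barrier is counted from the separated molecules, unless something else is named. How high is the climb, then? The calculation finds a barrier of 16.4 kcal/mol above the separated molecules, in electronic energy at ωB97M-V/def2-TZVP//B3LYP-D3(BJ)/def2-SVP in the gas phase. The blind forecast of 22.0 kcal/mol for the barrier in electronic energy above the separated molecules at ωB97M-V/def2-TZVP//B3LYP-D3(BJ)/def2-SVP in the gas phase proved 5.6 kcal/mol too high.

Is that the one number to quote? It leaves out the motion of the nuclei. Zero-point energy is the vibrational energy that a molecule retains even in its lowest state. With this term the step has a barrier of 17.3 kcal/mol above the separated molecules, in electronic energy with zero-point energy at ωB97M-V/def2-TZVP//B3LYP-D3(BJ)/def2-SVP in the gas phase. Enthalpy comes next, and the step shows a barrier of 16.9 kcal/mol above the separated molecules, in enthalpy at ωB97M-V/def2-TZVP//B3LYP-D3(BJ)/def2-SVP in the gas phase. What about free energy? It brings a barrier of 30.4 kcal/mol above the separated molecules, in free energy (harmonic, 1 atm) at ωB97M-V/def2-TZVP//B3LYP-D3(BJ)/def2-SVP in the gas phase. How much hangs on the low modes? Their treatment brings a barrier of 31.3 kcal/mol above the separated molecules, in free energy (low modes after Grimme, 1 atm) at ωB97M-V/def2-TZVP//B3LYP-D3(BJ)/def2-SVP in the gas phase. And the standard state? Here the step has a barrier of 29.4 kcal/mol above the separated molecules, in free energy (low modes after Grimme, 1 M) at ωB97M-V/def2-TZVP//B3LYP-D3(BJ)/def2-SVP in the gas phase.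

One more question remains: from where should the count begin? Every value so far starts from the separated molecules. The two partners also form a complex at the reactant end of the path, and that minimum is a starting point of its own. Counted from it, the step has a barrier of 22.9 kcal/mol above the complex of the two partners, in electronic energy at ωB97M-V/def2-TZVP//B3LYP-D3(BJ)/def2-SVP in the gas phase. The same starting point in free energy yields a barrier of 24.5 kcal/mol above the complex of the two partners, in free energy (low modes after Grimme, 1 atm) at ωB97M-V/def2-TZVP//B3LYP-D3(BJ)/def2-SVP in the gas phase.

Where does the step lead? The reaction has a reaction energy that comes to -29.9 kcal/mol between the separate, relaxed molecules of the two sides, in electronic energy at ωB97M-V/def2-TZVP//B3LYP-D3(BJ)/def2-SVP in the gas phase. The blind forecast of -20.0 kcal/mol for the reaction energy in electronic energy between the separate, relaxed molecules of the two sides at ωB97M-V/def2-TZVP//B3LYP-D3(BJ)/def2-SVP in the gas phase proved 9.9 kcal/mol too high. The path has a reaction energy that comes to -23.4 kcal/mol between the minima at the two ends of the path, in electronic energy at ωB97M-V/def2-TZVP//B3LYP-D3(BJ)/def2-SVP in the gas phase. The same path shows a reaction energy that comes to -18.8 kcal/mol between the minima at the two ends of the path, in electronic energy at B3LYP-D3(BJ)/def2-SVP in the gas phase.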